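What barrier and what reaction energy does the step `CC(C)[N:6]=[N+:9]=[N-:1].N#CC[CH:3]=[CH2:7]>>CC(C)[N:6]1[N:9]=[N:1][CH2:7][C@@H:3]1CC#N` have at each level of theory applied to its optimised structures?

At the saddle point the bonds change in a ring of five reacting atoms: N6, N9, N1, C7 and C3. As drawn, from left to right, this step is a 1,3-dipolar cycloaddition of an azide to an alkene. The azide nitrogen N6, which carries the isopropyl group, forms a new bond to C3, the alkene carbon that carries the cyanomethyl arm. The other terminal azide nitrogen, N1, forms a new bond to the methylene end C7. Two bonds form in this step. The middle nitrogen N9 stays bonded to both N6 and N1. As drawn, C3-C7 drops to a single bond, and N6-N9 drops to a single bond.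

The saddle point and the minima on both sides were optimised at B3LYP-D3(BJ)/def2-SVP, and each other level here is a single point on those geometries. How high is the barrier at the geometry's own level? What is the reaction energy there? How far from these values do the other levels stand?

Energies are given in electronic energy at B3LYP-D3(BJ)/def2-SVP in the gas phase and a barrier is counted from the separated molecules, unless something else is named. The climb to the saddle point comes out as a barrier of 11.7 kcal/mol at B3LYP-D3(BJ)/def2-SVP in the gas phase, in electronic energy, above the separated molecules. For the whole step from the two reactants to `CC(C)N1N=NC[C@@H]1CC#N`, the calculation finds a reaction energy of -27.8 kcal/mol at B3LYP-D3(BJ)/def2-SVP in the gas phase, in electronic energy, between the separate, relaxed molecules of the two sides.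

The next level keeps the basis set and leaves out the dispersion term. This single point yields a barrier of 19.3 kcal/mol at B3LYP/def2-SVP//B3LYP-D3(BJ)/def2-SVP in the gas phase, in electronic energy, above the separated molecules. The two sides of the step then stand at a reaction energy of -20.7 kcal/mol at B3LYP/def2-SVP//B3LYP-D3(BJ)/def2-SVP in the gas phase, in electronic energy, between the separate, relaxed molecules of the two sides. At B3LYP-D3(BJ)/def2-SVP, in electronic energy, the D3(BJ) dispersion term lowers the barrier, counted from the separated molecules, by 7.6 kcal/mol.

Now the dispersion term stays in and the basis set is exchanged. The saddle point here has a barrier of 10.4 kcal/mol at B3LYP-D3(BJ)/6-31G(d)//B3LYP-D3(BJ)/def2-SVP in the gas phase, in electronic energy, above the separated molecules. The step as a whole has a reaction energy of -29.9 kcal/mol at B3LYP-D3(BJ)/6-31G(d)//B3LYP-D3(BJ)/def2-SVP in the gas phase, in electronic energy, between the separate, relaxed molecules of the two sides. Set against B3LYP-D3(BJ)/def2-SVP, B3LYP-D3(BJ)/6-31G(d)//B3LYP-D3(BJ)/def2-SVP lowers the barrier, counted from the separated molecules, by 1.3 kcal/mol; both barriers are in electronic energy in the gas phase.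

Then a different functional enters, on the basis set just used. Its single point on the saddle point and the minima brings a barrier of 14.5 kcal/mol at M06-2X/6-31G(d)//B3LYP-D3(BJ)/def2-SVP in the gas phase, in electronic energy, above the separated molecules. For the step as a whole there is a reaction energy of -34.8 kcal/mol at M06-2X/6-31G(d)//B3LYP-D3(BJ)/def2-SVP in the gas phase, in electronic energy, between the separate, relaxed molecules of the two sides. Set against B3LYP-D3(BJ)/def2-SVP, M06-2X/6-31G(d)//B3LYP-D3(BJ)/def2-SVP raises the barrier, counted from the separated molecules, by 2.8 kcal/mol; both barriers are in electronic energy in the gas phase.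

The remaining level keeps that functional and exchanges the basis set once again. The same structures now give a barrier of 20.1 kcal/mol at M06-2X/def2-TZVP//B3LYP-D3(BJ)/def2-SVP in the gas phase, in electronic energy, above the separated molecules. Reactants and product stand at a reaction energy of -26.7 kcal/mol at M06-2X/def2-TZVP//B3LYP-D3(BJ)/def2-SVP in the gas phase, in electronic energy, between the separate, relaxed molecules of the two sides. Set against B3LYP-D3(BJ)/def2-SVP, M06-2X/def2-TZVP//B3LYP-D3(BJ)/def2-SVP raises the barrier, counted from the separated molecules, by 8.4 kcal/mol; both barriers are in electronic energy in the gas phase.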